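We begin with the reaction as drawn: `C[C:2](=[O:9])[C:5](C(F)(F)F)=[C:7]=[O:6].FC(F)(F)[CH:8]=[O:3]>>C[C:2]1=[C:5](C(F)(F)F)[C:7](=[O:6])[O:3][C@@H:8](C(F)(F)F)[O:9]1`. C2 carries a methyl group and the oxygen O9, C5 carries a trifluoromethyl group, and C7 is the ketene carbon, with O6 on it. On the partner, C8 carries the oxygen O3, a hydrogen and a second trifluoromethyl group. That second group is what we change: in the hydrogen member the partner is `[CH2:8]=[O:3]`, and a hydrogen stands in its place. The change sits directly on C8, an atom that gains a bond. Two bonds form, O9-C8 and C7-O3. C2-C5 rises to a double bond, and O9-C2, C5-C7 and C8-O3 each drop to a single bond. The product, `CC1=C(C(F)(F)F)C(=O)O[C@@H](C(F)(F)F)O1`, holds a six-membered ring.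

From these structures one would expect the group on C8 to pull in two directions. The forecaster reasoned that it would make O3 a poorer donor toward C7. It argued that the same group would make C8 a better acceptor toward O9. The forecaster judged that the flow of electron density through O9 to C8 would be the limiting interaction. The forecaster concluded that the trifluoromethyl member would have the lower barrier, and it guessed a figure for the gap.

Energies are given in electronic energy at ωB97M-V/def2-TZVP//B3LYP-D3(BJ)/def2-SVP in the gas phase, unless something else is named, and a barrier is counted from the separated molecules. On the order of the two members, the blind forecast that the trifluoromethyl member would have the lower barrier holds: the barrier in electronic energy above the separated molecules at ωB97M-V/def2-TZVP//B3LYP-D3(BJ)/def2-SVP in the gas phase for the hydrogen member, 4.9 kcal/mol, is higher than that for the trifluoromethyl member, 3.7 kcal/mol. The blind forecast of 3.0 kcal/mol for the gap by which the trifluoromethyl member would lie below the other, both barriers taken in electronic energy above the separated molecules at ωB97M-V/def2-TZVP//B3LYP-D3(BJ)/def2-SVP in the gas phase, came out 1.8 kcal/mol too large, which counts as a hit. Side by side, the barrier in electronic energy above the separated molecules at ωB97M-V/def2-TZVP//B3LYP-D3(BJ)/def2-SVP in the gas phase of the trifluoromethyl member lies 1.2 kcal/mol below that of the hydrogen member.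

Now we look at each transition state in turn. By bond order is meant the Wiberg bond order in the IAO basis, by charge the IAO charge, at B3LYP-D3(BJ)/def2-SVP. The transition state is early in both members. How far has each new bond come? The bond to ask about is O9-C8, at the atom that carries the change. The share of its change in bond order that O9-C8 has made at the transition state of the trifluoromethyl member, 27%, is larger than that at the transition state of the hydrogen member, 18%. Within one member we can also hold the two new bonds against each other, and at the transition state of the hydrogen member, C7-O3 and O9-C8 are about equally far along.

Next we turn to the charges on the two atoms of the partner's carbonyl group, C8 and O3. The charge on C8 at the transition state of the hydrogen member, 0.17 e, is more negative than that at the transition state of the trifluoromethyl member, 0.24 e, and the charge on O3 at the transition state of the trifluoromethyl member, -0.42 e, is more negative than that at the transition state of the hydrogen member, -0.39 e. Turning to C7-O3 and to the atoms O9 and C7, the two members are about the same in the share of its change in bond order that C7-O3 has made, the charge on O9 and the charge on C7, all at the transition state.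

The path ends at the product, and the reaction energy in electronic energy between the separate, relaxed molecules of the two sides at ωB97M-V/def2-TZVP//B3LYP-D3(BJ)/def2-SVP in the gas phase for the trifluoromethyl member, -32.7 kcal/mol, is higher than that for the hydrogen member, -34.6 kcal/mol. One more pair of barriers closes the board: the barrier in electronic energy above the separated molecules at B3LYP-D3(BJ)/def2-SVP in the gas phase for the trifluoromethyl member, -2.4 kcal/mol, is lower than that for the hydrogen member, 0.1 kcal/mol.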